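Let us start with what is drawn. The reactant is `O[O:9][C@@H:4](O)[CH:2]=[O:6]`. C4 carries three oxygen-containing groups at once: a hydroxyl group, the hydroperoxy group through O9, and next door, one carbon away, the aldehyde. C2 is that aldehyde carbon, doubly bonded to O6. The product is `O[O:9][C@H:2]1[O:6][C@@H:4]1O`. Here O6 bridges C2 and C4 in a three-membered ring, and the hydroperoxy group now sits on C2. Reading the two drawings against each other, C4-O9 breaks. C2-O9 forms. C4-O6 forms, and C2-O6 drops to a single bond. The reacting atoms C2, O6, C4 and O9 make a ring of four atoms at the saddle point.

What would one say from the drawings alone? The forecaster pictured O6 swinging onto C4 and pushing the hydroperoxy group off. It reasoned that the loss of O9 from C4 and the closing of the ring at C4 would be one substitution event, and that O9 would reach C2 only afterwards. The path should then run in two stages through a single saddle, with C4-O6 expected to change before C2-O9. The forecaster thought that the saddle would show the leaving bond partly gone and the small ring partly made, so it expected a central transition state. On the height, the forecaster argued that the carbonyl oxygen should be a poor nucleophile, that the small ring should be costly, and that separating charge without a surrounding medium should be costly too. The forecaster reasoned that the hydroxyl group on C4 would soften this somewhat, and it settled on one figure for the barrier.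

Now we walk the path. Two conventions before we do: the bond orders are of Wiberg's kind, in the IAO basis, and energies are given in electronic energy at B3LYP-D3(BJ)/def2-SVP in the gas phase, unless something else is named, and a barrier is counted from the minimum at the reactant end of the path.

We go straight to the top and look at all three oxygen contacts of the four-membered ring: at 49% of the stretch of the path in which the bonds change the electronic energy at B3LYP-D3(BJ)/def2-SVP in the gas phase is 55.9 kcal/mol above the minimum at the reactant end of the path, with C2-O9 at 1.58 Å (bond order 0.64), C4-O6 at 2.26 Å (0.23), C4-O9 at 2.24 Å (0.18). As for its position, the transition state lies at 49% of the stretch of the path in which the bonds change. The blind forecast that the transition state would be central holds: judged by how far the bond changes have come, the transition state is central.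

Which of the two new bonds is made there, and which is still open? The sequence: the forecast that C4-O6 would change before C2-O9 along the path does not hold: along the path C4-O6 lags behind C2-O9. The leaving bond can be set against the ring closure as well, where along the path C4-O6 lags behind C4-O9. Where along the stretch does each bond pass its midpoint? For the leaving bond, C4-O9 is half changed at 28% of the stretch of the path in which the bonds change; for the migrating oxygen's new bond, C2-O9 is half changed at 42% of that stretch. For the ring closure, C4-O6 is half changed at 71% of that stretch. On the shape of the whole path, the blind forecast that the path would run in two stages does not hold: along the path the bonds change in one stage.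

Next we look at the product end, where the thing to watch is the bridge from O6 to C4: at 99% of the stretch of the path in which the bonds change the electronic energy at B3LYP-D3(BJ)/def2-SVP in the gas phase is 31.8 kcal/mol above the minimum at the reactant end of the path, with C2-O9 at 1.40 Å (bond order 0.91), C4-O6 at 1.60 Å (0.77), C4-O9 at 2.42 Å (0.03).

That leaves the height. The climb to the saddle comes out as a 55.9 kcal/mol barrier in electronic energy above the minimum at the reactant end of the path at B3LYP-D3(BJ)/def2-SVP in the gas phase. A second functional on the same geometries returns a 56.5 kcal/mol barrier in electronic energy above the minimum at the reactant end of the path at ωB97M-V/def2-TZVP//B3LYP-D3(BJ)/def2-SVP in the gas phase. Against the first of these, the blind forecast of 39.0 kcal/mol for the barrier in electronic energy above the minimum at the reactant end of the path at B3LYP-D3(BJ)/def2-SVP in the gas phase came out 16.9 kcal/mol too low.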